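What could the forecaster see? Only the structures, the bonds that change, the level and the medium. What could it not see? Any number of the calculation. I start where it started, and I write the reaction down: `C[C:9](=[O:6])[C:5](C(F)(F)F)=[C:7]=[O:8].C[C:3](C(F)(F)F)=[O:10]>>C[C:9]1=[C:5](C(F)(F)F)[C:7](=[O:8])[O:10][C@:3](C)(C(F)(F)F)[O:6]1`.

As drawn, from left to right, this step is a [4+2] cycloaddition of an alpha-oxoketene with a carbonyl compound to a 1,3-dioxin-4-one.

Partner A is `C[C:9](=[O:6])[C:5](=[C:7]=[O:8])C(F)(F)F`, which bears C5, O6, C7, O8 and C9, and partner B is `C[C:3](=[O:10])C(F)(F)F`, which bears C3 and O10.

I read partner A along its chain. C9 carries a methyl group and the carbonyl oxygen O6. C5 carries a trifluoromethyl group. C7 is the ketene carbon, double-bonded to C5 and to O8. Now partner B. C3 carries a methyl group, a trifluoromethyl group and the double-bonded O10. I read across the arrow. O6-C3 forms. C7-O10 forms. C3-O10 drops to a single bond. O6-C9 drops to a single bond. C5-C7 drops to a single bond. C9-C5 rises to a double bond. The product is a six-membered ring with two ring oxygens and one exocyclic carbonyl oxygen. That much is plain from the drawing, and I commit to it.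

Now I follow the forecaster's reasoning. The forecaster reasoned that C7 would be very electrophilic. It expected the lone pair of O10 to attack C7 first. The forecaster judged O6 to be a weak nucleophile, and it expected the O6-C3 contact to lag. The forecaster thought that the trifluoromethyl group on C3 would make O10 a poorer donor. The forecaster concluded that C7-O10 would be short at the transition state, and that O6-C3 would stay long. For the barrier, the forecaster thought that partner A would be highly reactive toward a carbonyl partner. It also thought that the ketone of partner B would donate reluctantly. The forecaster concluded that these two effects would balance in its figure for the barrier. The forecaster concluded that the transition state would be central, because C7-O10 would be advanced while O6-C3 would have barely begun.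

Now I turn to the calculation, one item at a time. Geometry comes first. The optimised structure has O6-C3 at 2.07 Å at the transition state. The forecast of 2.40 Å for O6-C3 was 0.33 Å too long. I move to the ketene carbon. Its new contact has C7-O10 at 2.05 Å. The forecast of 1.75 Å for C7-O10 was 0.30 Å too short. The finished ring has O6-C3 at 1.42 Å at the product end of the path and C7-O10 at 1.39 Å.

I need a measure of bonding now. By bond order is meant the Wiberg bond order in the IAO basis, by charge the IAO charge, at B3LYP-D3(BJ)/def2-SVP. How far have the two new bonds come? The transition state has an O6-C3 bond order of 0.22 at the transition state and a C7-O10 bond order of 0.23. O6-C3 stands at 22% of its change in bond order, and C7-O10 stands at 23% of its change in bond order. The two forming bonds have made 23% of their change in bond order on average. The blind forecast that the transition state would be central does not hold: the transition state is early.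

I set the pair against each other. C7-O10 and O6-C3 are about equally far along at the transition state. Along the path O6-C3 and C7-O10 change together. And the path as a whole? The path has a single stage. Next comes the motion at the saddle point, which has a single imaginary frequency of 190i cm-1. O6-C3 makes up 39% of the stretching of the two forming bonds in the imaginary mode, and C7-O10 makes up 61% of the stretching of the two forming bonds in the imaginary mode.

What of the old bonds around the ring? The transition state holds a C9-C5 bond order of 1.17 at the transition state, an O6-C9 bond order of 1.62 and a C5-C7 bond order of 1.37. The two remaining bonds to oxygen show a C3-O10 bond order of 1.63 and a C7-O8 bond order of 2.11.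

Now the energies. The level is PBE0-D3(BJ)/def2-SVP//B3LYP-D3(BJ)/def2-SVP in the gas phase and the energies are given in electronic energy, unless something else is named; a barrier is counted from the complex of the two partners. I take the partners one at a time. Partner A needs 14.2 kcal/mol of electronic energy to distort partner A into its transition-state shape at B3LYP-D3(BJ)/def2-SVP in the gas phase. Partner B needs 4.7 kcal/mol of electronic energy to distort partner B into its transition-state shape at B3LYP-D3(BJ)/def2-SVP in the gas phase. Between them stands an electronic interaction energy of -21.0 kcal/mol between the two distorted partners at the transition state at B3LYP-D3(BJ)/def2-SVP in the gas phase. I look at the two ends of the path next, and there I find a -30.4 kcal/mol reaction energy in electronic energy between the minima at the two ends of the path at PBE0-D3(BJ)/def2-SVP//B3LYP-D3(BJ)/def2-SVP in the gas phase. One question is left: how high is the climb? The climb comes out as a 6.0 kcal/mol barrier in electronic energy above the complex of the two partners at PBE0-D3(BJ)/def2-SVP//B3LYP-D3(BJ)/def2-SVP in the gas phase. The blind forecast of 14.0 kcal/mol for the barrier in electronic energy above the complex of the two partners at PBE0-D3(BJ)/def2-SVP//B3LYP-D3(BJ)/def2-SVP in the gas phase was 8.0 kcal/mol too high.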